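`[O:9]=[c:3]1c(CCCC)c(O)c2[c:10]([n:8]1-[c:2]1[c:7]([CH3:4])c(cc[cH:6]1)Cl)[n:1]ccc2`

Start with the groups that flank the bond N8-C2 in this molecule: `[O:9]=[c:3]1c(CCCC)c(O)c2[c:10]([n:8]1-[c:2]1[c:7]([CH3:4])c(cc[cH:6]1)Cl)[n:1]ccc2`. Next to the axis, C7 bears a methyl group, C6 bears a hydrogen, C10 belongs to a fused ring and C3 bears a carbonyl oxygen. What kind of motion are you watching? The motion is the passage of two joined aromatic rings through a common plane. N8 sits in a six-membered ring with C3 and C10, and that ring is fused to a second six-membered ring holding N1, while a butyl chain and a hydroxyl group lie on the far side, away from the axis. The aryl ring on N8 also bears a chlorine on the carbon beside C7. The origin of both energies and geometries is the neural network potential OrbMol v2.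

The forecaster, given only the drawing and the motion, reasoned that the rings began almost perpendicular, which kept the methyl clear of O9 and N1. It saw little to gain from flattening, as the lone pair on N8 was already committed to its amide-like ring. The unequal neighbours, it thought, tilted the aryl ring away from a true right angle. It judged the side of C6 easy, with that hydrogen sliding past C10 and the lone pair on N1, perhaps with a touch of attraction. The cost, in its view, lay where the methyl squeezed past O9, a serious but not severe contact, as oxygen is small, the angles at N8 and C3 could splay, and the methyl could rotate to present a gap between its hydrogens. The chlorine, it added, buttressed the methyl and resisted its retreat.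

Now for the calculation. Which way does the aryl ring pass? In the flat form C10 lines up with C6, and C3 with C7. A second flat form, C10 beside C7, was left out. How far does the ring swing? The twist of one ring against the other moves from about 75° through 14° in the transition structure to about 85°. Set the forecast beside that opening value. On the twist at the start the forecaster offered 82°, which is about 7° too wide. The torsion C10-N8-C2-C7 measures 169° at the transition state.

Keep the named atoms in view: H6 sits on C6, H4 on the methyl carbon attached to C7, and O9 on C3. What stands nearest on each side? Where C10 passes C6, the nearest approach is N1···H6 at 2.23 Å. Where C3 passes C7, the nearest approach is O9···H4 at 2.26 Å. What happens at the axis itself? N8-C2 reads 1.45 Å at the saddle, against 1.44 Å before the turn and 1.44 Å after the turn. And the angle at C2? The angle N8-C2-C6 goes from 118° through 115° in the transition structure to 118°.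

What does the whole passage cost? Barriers start from the starting minimum, in gas-phase electronic energy. The calculation gives a saddle point 30.9 kcal/mol above the start. One initial conformer stands behind the barrier. And where does the turn finish? The end lies at 0.3 kcal/mol against the start, which counts as level. The potential imitates ωB97M-V/def2-TZVPD. And the forecast of the barrier? The forecast of 19.0 kcal/mol for the barrier lay 11.9 kcal/mol too low.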